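`CO[B:6](OC)[C@@H:9]1[CH:3]=[CH:8][CH:7]=[C:2]1C1OCCO1>>CO[B:6](OC)[C@:2]1(C2OCCO2)[CH:9]=[CH:3][CH:8]=[CH:7]1`

`CO[B:6](OC)[C@H:9]1[CH:3]=[CH:8][CH:7]=[C:2]1c1ccncc1>>CO[B:6](OC)[C@@:2]1(c2ccncc2)[CH:9]=[CH:3][CH:8]=[CH:7]1`

Read from left to right, both reactions drawn here are of one class: each is a [1,5]-sigmatropic shift of a boryl group around a cyclopentadiene ring.

The 1,3-dioxolan-2-yl member and the 4-pyridyl member share their core: a cyclopentadiene ring with a dimethoxyboryl group on its one saturated carbon. In each reactant that carbon is C9, which also bears a hydrogen, and the ring runs through C3, C8, C7 and C2 back to C9, with its double bonds at C8-C3 and C2-C7. In both reactions B6-C2 forms and B6-C9 breaks, so the boron atom B6 passes from C9 to the neighbouring ring carbon C2. Within the ring, C8-C3 drops to a single bond and C2-C7 drops to a single bond, while C9-C3 rises to a double bond and C7-C8 rises to a double bond. The one change between the two members is the group on C2, the atom where the new bond to boron forms; C2 stands next to C9, where the bond to boron breaks. In the 1,3-dioxolan-2-yl member that group is a saturated ring of three carbons and two oxygens, joined through the carbon between the oxygens. In the 4-pyridyl member it is a six-membered ring with one nitrogen, joined through the carbon opposite that nitrogen. Each product is again a cyclopentadiene, now with C2 as its saturated carbon, carrying the dimethoxyboryl group and the varied group side by side, while C9 bears its hydrogen within a double bond.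

Every barrier below is an electronic energy at B3LYP-D3(BJ)/def2-SVP; which barrier is the lower is said only for gaps over 1.0 kcal/mol; each structure is the one optimised in the gas phase, and the solvent model is laid on it by a single point; both members' barriers are counted from the reactant at its lowest located minimum.

For the 1,3-dioxolan-2-yl member the barrier in the gas phase is 23.2 kcal/mol, for the 4-pyridyl member it is 21.9 kcal/mol; the 4-pyridyl member's is the lower by 1.3 kcal/mol.

The 1,3-dioxolan-2-yl member comes to a barrier of 22.8 kcal/mol in a conductor-like polarizable continuum model of toluene, the 4-pyridyl member to one of 21.5 kcal/mol; the gap is 1.3 kcal/mol, and the lower barrier is the 4-pyridyl member's.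

The change from the gas phase to the conductor-like model of toluene moves the 1,3-dioxolan-2-yl member's barrier by -0.4 kcal/mol and the 4-pyridyl member's by -0.4 kcal/mol; the gap, the 4-pyridyl member's barrier less the 1,3-dioxolan-2-yl member's, stays at -1.3 kcal/mol: no move, to the tenth.

For the 71 pairs counted in this class, which 53 reactions make up, a barrier's move has a median size of 0.1 kcal/mol, a gap's move one of 0.1 kcal/mol, and eight of ten gaps move by no more than 0.4 kcal/mol; 45 of the pairs have a gap that is called in the gas phase: in the conductor-like model of toluene the order is kept in 42 of these, turned round in none and too close to call in 3; the count holds this pair too.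

If a further pair of this class is in question, what the gap is in the gas phase serves as the estimate in the conductor-like model of toluene, and 0.4 kcal/mol is what eight of ten keep within; a single barrier moves no further here than a gap: 0.1 kcal/mol in the median against 0.1 kcal/mol; these numbers leave aside how near the continuum model comes to the truth.

Worked on this pair: a move of 0.0 kcal/mol, within the 0.4 kcal/mol that eight of ten keep; and the order stands: the lower barrier is the 4-pyridyl member's in the gas phase and in the conductor-like model of toluene.

How often such an estimate holds was counted on some computed cases of the class; for further cases it may hold less often.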